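`O=[C:5]([N:3]=[N+:8]=[N-:9])[CH:2]1CC1`

The forecaster thought of one motion: dinitrogen leaving N3 and C2 moving from C5 onto N3 in the same instant.

Before I follow that thought, I read the drawing myself. The reactant is `O=[C:5]([N:3]=[N+:8]=[N-:9])[CH:2]1CC1`. C5 carries the oxygen, the ring carbon C2 and the chain that begins at N3. That chain runs from N3 through N8 to N9. C2 belongs to a three-membered ring. The products are `[N:9]#[N:8]` and `O=[C:5]=[N:3][CH:2]1CC1`. So the ring stays whole, and its carbon C2 ends up on nitrogen. I count one bond that forms and two that break. C2-N3 forms. C2-C5 breaks. N3-N8 breaks. C5-N3 gains double-bond character, and N8-N9 goes from a double to a triple bond.

Back to the forecaster, one step at a time. The forecaster pictured the ring carbon bridging C5 and N3 in a three-center arrangement. It reasoned that this carbon could hold such an arrangement reasonably well. It judged that the ring carbon would migrate somewhat more readily than a simple primary alkyl group. The barrier should then lie somewhat below that of the same step with a plain alkyl group on C5.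

The lengths come next in that reasoning. The forecaster reasoned that the loss of dinitrogen would lead the motion. N3-N8 should then be appreciably stretched and still partly bonded at the saddle point. C2-N3 should still be long there.

The last thought concerns the look of the transition state. The forecaster argued that N3-N8 would be well advanced and that the migration would be only partly done. It thought that the release of dinitrogen and the new carbon-nitrogen double bond would give a strong driving force. It expected that driving force to balance the two. It concluded that the transition state would be central.

I stop there and open the calculation. I take one question at a time, and I settle each one before the next.

How high is the step? Unless something else is named, an energy here is an electronic energy at ωB97X-D/def2-TZVP on geometries from B3LYP-D3(BJ)/def2-SVP in the gas phase, and a barrier is counted from the reactant at its lowest located minimum. Keeping the structures of the saddle point and of the minima on both sides as B3LYP-D3(BJ)/def2-SVP gave them, the barrier in electronic energy above the reactant at its lowest located minimum in the gas phase is 41.6 kcal/mol at B3LYP-D3(BJ)/def2-SVP, 36.8 kcal/mol at B3LYP-D3(BJ)/6-31G(d), 38.3 kcal/mol at M06-2X/6-31G(d), 32.8 kcal/mol at ωB97M-V/def2-TZVP and 37.9 kcal/mol at ωB97X-D/def2-TZVP. The blind forecast of 27.0 kcal/mol for the barrier in electronic energy above the reactant at its lowest located minimum at ωB97X-D/def2-TZVP//B3LYP-D3(BJ)/def2-SVP in the gas phase lies 10.9 kcal/mol under the calculated value.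

I note the energy of the whole step as well. Across it I take a reaction energy in electronic energy between the separate, relaxed molecules of the two sides at ωB97X-D/def2-TZVP//B3LYP-D3(BJ)/def2-SVP in the gas phase that comes to -46.1 kcal/mol.

Now the surrounding medium. Going from the gas phase to the SMD (solvation model based on density) continuum model of acetonitrile at B3LYP-D3(BJ)/def2-SVP, in electronic energy, lowers the barrier, counted from the reactant at its lowest located minimum, by 1.7 kcal/mol. I leave that and go to the geometry.

N3-N8 is the bond I take up now. Its starting point is an N3-N8 distance of 1.24 Å at the reactant end of the path. The saddle point has an N3-N8 distance of 1.80 Å at the transition state. The forecast of 1.65 Å for N3-N8 is 0.15 Å shorter than the calculated value and counts as a hit.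

Next comes the contact between the ring carbon and nitrogen. The saddle point has a C2-N3 distance of 2.14 Å. The forecast of 2.00 Å for C2-N3 is 0.14 Å shorter than the calculated value and counts as a hit. For the end of the motion I note a C2-N3 distance of 1.41 Å at the product end of the path.

That leaves the third bond. For C2-C5 I have a C2-C5 distance of 1.48 Å at the reactant end of the path and a C2-C5 distance of 1.57 Å at the transition state.

What does the motion across the saddle look like? The saddle point has a single imaginary frequency of 558i cm-1. Of the stretching of the three forming and breaking bonds in the imaginary mode, N3-N8 makes up 68%. Of the stretching of the three forming and breaking bonds in the imaginary mode, C2-N3 makes up 29%. Of the stretching of the three forming and breaking bonds in the imaginary mode, C2-C5 makes up 2%.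

How does the path run as a whole? The path runs in one stage. Along the path C2-N3 lags behind N3-N8. Along the path N3-N8 changes before C2-C5. Along the path C2-C5 and C2-N3 change together.

I need a scale for the bonds and the atoms now. The bond orders are of Wiberg's kind, in the IAO basis and the charges are IAO charges, at B3LYP-D3(BJ)/def2-SVP.

Where does the charge sit? At N8 I set N8 with a charge of 0.36 e at the reactant end of the path beside N8 with a charge of 0.14 e at the transition state. At N3 I set N3 with a charge of -0.33 e at the reactant end of the path beside N3 with a charge of -0.25 e at the transition state. The two carbons get the same treatment. For the ring carbon I have C2 with a charge of -0.17 e at the reactant end of the path and C2 with a charge of -0.14 e at the transition state. For the carbonyl carbon I have C5 with a charge of 0.44 e at the reactant end of the path and C5 with a charge of 0.41 e at the transition state.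

One question remains: how far has each bond come at the saddle point? I read N3-N8 with a bond order of 0.48, C2-N3 with a bond order of 0.18 and C2-C5 with a bond order of 0.79. The bond order of N3-N8 at the transition state, 0.48, is smaller than that of C2-C5, 0.79. The bond between C5 and N3 comes in with C5-N3 with a bond order of 1.42 at the transition state, and the terminal pair with N8-N9 with a bond order of 2.87. N3-N8 has covered 67% of the way to its product bond order. C2-N3 has covered 17% of the way to its product bond order. C2-C5 has covered 22% of the way to its product bond order. On average the three forming and breaking bonds stand at 35% of their change in bond order. The blind forecast that the transition state would be central does not hold: the transition state is early.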